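Question: follow the ring closure of `[N-]=[N+]=Cc1ccccc1` with `C/C=C/C=O` along its computed path and say where the transition state lies, how the two new bonds stand there, and how high the barrier is.

Answer. Begin at the reactant end, with every bond as drawn. In `c1ccc([CH:7]=[N+:5]=[N-:6])cc1` the carbon C7 bears the phenyl ring and one hydrogen and is joined by a double bond to N5, which carries the formal positive charge. N5 is in turn joined to the terminal N6, which carries the formal negative charge. In `C/[CH:9]=[CH:2]/C=O` the carbon C9 bears the methyl group, C2 bears the aldehyde group, and a double bond joins the two carbons. The product `C[C@H:9]1[C@@H:7](c2ccccc2)[N:5]=[N:6][C@@H:2]1C=O` holds all five labelled atoms in one ring. Two bonds form: C7-C9 is a new bond between carbons, and N6-C2 is a new bond between nitrogen and carbon. The bond C7-N5 drops to a single bond, and C9-C2 drops to a single bond as well. At the transition state the reacting atoms form a ring of five atoms, and the aldehyde carbonyl group is s-cis to the reacting C9-C2 double bond.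

Three things are open. Does the path run through one stage or through several? Where on it does the transition state lie? Which of the two new bonds has come further there?

Two conventions are needed for the walk along the path: the bond orders are of Wiberg's kind, in the IAO basis and the charges are IAO charges. For the energies, barriers are counted from the complex of the two partners; unless something else is named they are given in electronic energy, in the gas phase, at B3LYP-D3(BJ)/def2-SVP.

The thing to look at near the start is the pair of gaps that must close, from C7 to C9 and from N6 to C2. In the calculation, 2% into the stretch of the path in which the bonds change, the electronic energy at B3LYP-D3(BJ)/def2-SVP in the gas phase stands at 6.8 kcal/mol above the complex of the two partners; C7-C9 is 2.61 Å long (bond order 0.08), N6-C2 is 2.74 Å long (0.04).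

Next comes the location of the saddle point. On the computed path, the transition state lies at 38% of the stretch of the path in which the bonds change. As a verdict on its character, judged by how far the bond changes have come, the transition state is early. How do the two contacts compare at that place? The bond orders show that at the transition state, N6-C2 is less advanced than C7-C9. Each new bond also has its own midpoint on the path: C7-C9 reaches half of its change at 42% of the stretch of the path in which the bonds change, and N6-C2 reaches half of its change at 62% of that stretch.

Is there a resting place between these two midpoints? The optimised path settles it: the path has a single stage.

Beyond the saddle point the same two contacts are the ones to watch, now on the product side, along with the energy. There, 76% into the stretch of the path in which the bonds change, the electronic energy at B3LYP-D3(BJ)/def2-SVP in the gas phase stands at 0.9 kcal/mol below the complex of the two partners; C7-C9 is 1.62 Å long (bond order 0.90), N6-C2 is 2.01 Å long (0.61).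

What remains is the height of the climb. The path's own level yields a barrier in electronic energy above the complex of the two partners at B3LYP-D3(BJ)/def2-SVP in the gas phase that comes to 15.5 kcal/mol. A single-point energy on the same geometries leads to a barrier in electronic energy above the complex of the two partners at ωB97M-V/def2-TZVP//B3LYP-D3(BJ)/def2-SVP in the gas phase that comes to 17.4 kcal/mol.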